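`CC(C)/[CH:8]=[S+:6]/[O-:5].C/[CH:3]=[CH:2]/C>>CC(C)[C@@H:8]1[S:6][O:5][C@@H:2](C)[C@@H:3]1C`

`CC(C)/[CH:8]=[S+:6]/[O-:5].CC/[CH:2]=[CH:3]/C>>CC[C@@H:2]1[O:5][S:6][C@@H:8](C(C)C)[C@H:3]1C`

The two reactions shown share their class: either one, taken from left to right as drawn, is a 1,3-dipolar cycloaddition of a sulfine (a thiocarbonyl oxide) to an alkene.

Both reactions start from the same sulfine on the left-hand side: C8 carries an isopropyl group and a double bond to S6, S6 carries the positive charge, and O5, attached to S6, carries the negative one. Its partner in both is an alkene with a double bond between C3 and C2 and a methyl group on C3. In the methyl member, C2 of that alkene bears a methyl group; in the ethyl member, C2 bears an ethyl group. That is the one group changed, and it sits directly on an atom whose bonds change. On the right-hand side of each reaction stands a single molecule, a five-membered ring running from C8 to S6, O5, C2 and C3 and back to C8. Two bonds form to close it: C8-C3 and O5-C2. C3-C2 drops to a single bond, and C8-S6 drops to a single bond. The two formal charges are gone. On the right-hand side, the changed group stands on C2 again, now a ring carbon joined to O5 and C3.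

The same structures, those optimised at B3LYP-D3(BJ)/def2-SVP, are used at both levels; two reaction energies within 1.0 kcal/mol of each other are too close to call; otherwise the more negative one is named as the lower; only the level changes; the reaction energies stay electronic and in the gas phase; right-hand side less left-hand side, taken between the separate, relaxed molecules of the two sides: that is either member's reaction energy.

At B3LYP-D3(BJ)/def2-SVP the reaction energy of the methyl member is -43.7 kcal/mol and that of the ethyl member -44.8 kcal/mol: a difference of 1.1 kcal/mol, and the ethyl member lies lower.

Taken at ωB97M-V/def2-TZVP, the reaction energy is -35.7 kcal/mol in the methyl member's case and -36.4 kcal/mol in the ethyl member's; with a difference of 0.7 kcal/mol no lower member is named.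

On paper, the ethyl member's reaction forwards and the methyl member's backwards add up to an exchange, whose energy is the ethyl member's reaction energy less the methyl member's.

The step from B3LYP-D3(BJ)/def2-SVP to ωB97M-V/def2-TZVP changes the reaction energy of the methyl member by +8.0 kcal/mol and that of the ethyl member by +8.4 kcal/mol; that takes the difference from -1.1 kcal/mol to -0.7 kcal/mol: a change of 0.4 kcal/mol.

In this class, where 480 pairs of 376 reactions are counted, this change of level shifts a reaction energy by 8.2 kcal/mol and the difference within a pair by 0.8 kcal/mol, median sizes; in eight pairs out of ten the difference changes by at most 1.7 kcal/mol; ranking is possible at B3LYP-D3(BJ)/def2-SVP for 374 pairs: at ωB97M-V/def2-TZVP the ranking comes out the same in 318, opposite in 3, too close to call in 53; that count includes this pair.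

In the case of one more pair from this class, the difference at B3LYP-D3(BJ)/def2-SVP is kept as the estimate at ωB97M-V/def2-TZVP, with 1.7 kcal/mol either way covering eight cases out of ten; the lower member stays the lower in 318 of 374 pairs that can be ranked; single reaction energies are shifted at least twice as much, 8.2 kcal/mol against 0.8 kcal/mol in the median; what is measured is the change of level, not the error of either level.

Carried over unchanged, this pair's difference would be off by 0.4 kcal/mol, within the 1.7 kcal/mol allowed; at B3LYP-D3(BJ)/def2-SVP the lower reaction energy belongs to the ethyl member; at ωB97M-V/def2-TZVP the call is too close.

How often such an estimate holds was counted on some computed cases of the class; for further cases it may hold less often.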